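Look at the two molecules as drawn before you think about any energy. In `Cl[C:9]#[N+:2][O-:1]` a chlorine sits on C9, and the chain runs from C9 through the positively charged N2 to the negatively charged O1. In `N#CCOC(=O)[CH:6]=[CH2:8]` the alkene carbon C6 carries the ester group, whose alkoxy part ends in a cyano group, and C8 is a plain methylene end. What must happen? C9-C6 forms and O1-C8 forms, and the product `N#CCOC(=O)[C@@H:6]1[C:9](Cl)=[N:2][O:1][CH2:8]1` holds a ring of five atoms.

How high would you put the climb from the structures alone? The forecaster reasoned that the ester next to the double bond makes the alkene readier to accept the oxygen end of the other molecule. It reasoned that the chlorine on C9 changes this only slightly, and it thought that the cyano-bearing chain is too remote to matter. A climb below that of a plain alkene was therefore expected. For the reaction energy, the forecaster argued that two pi bonds are traded for two sigma bonds. It also thought that the charge separation of the three-atom chain disappears, so a strongly energy-releasing step was expected.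

Now you need a convention for the energies: unless something else is named, an energy here is an electronic energy at ωB97M-V/def2-TZVP on geometries from B3LYP-D3(BJ)/def2-SVP in the gas phase, and a barrier is counted from the separated molecules. With that fixed, the saddle point stands as a 6.5 kcal/mol barrier in electronic energy above the separated molecules at ωB97M-V/def2-TZVP//B3LYP-D3(BJ)/def2-SVP in the gas phase. On the height of the climb, the blind forecast of 11.0 kcal/mol for the barrier in electronic energy above the separated molecules at ωB97M-V/def2-TZVP//B3LYP-D3(BJ)/def2-SVP in the gas phase was 4.5 kcal/mol too high. The product side comes out with a reaction energy of -55.6 kcal/mol in electronic energy between the separate, relaxed molecules of the two sides at ωB97M-V/def2-TZVP//B3LYP-D3(BJ)/def2-SVP in the gas phase. The blind forecast of -46.0 kcal/mol for the reaction energy in electronic energy between the separate, relaxed molecules of the two sides at ωB97M-V/def2-TZVP//B3LYP-D3(BJ)/def2-SVP in the gas phase was 9.6 kcal/mol too high.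

Is that one barrier the only number you can quote for this saddle point? Keep the geometries and change the level: the barrier in electronic energy above the separated molecules in the gas phase, always with the saddle point and the minima on both sides as optimised at B3LYP-D3(BJ)/def2-SVP, comes to 1.4 kcal/mol at B3LYP-D3(BJ)/def2-SVP, 7.2 kcal/mol at B3LYP/6-31G(d), 5.7 kcal/mol at M06-2X/6-31G(d), 2.0 kcal/mol at PBE0-D3(BJ)/def2-SVP and 6.5 kcal/mol at ωB97M-V/def2-TZVP. Taken one at a time against the geometry's own level, going from B3LYP-D3(BJ)/def2-SVP to B3LYP/6-31G(d)//B3LYP-D3(BJ)/def2-SVP, in electronic energy in the gas phase, raises the barrier, counted from the separated molecules, by 5.8 kcal/mol. Likewise, going from B3LYP-D3(BJ)/def2-SVP to M06-2X/6-31G(d)//B3LYP-D3(BJ)/def2-SVP, in electronic energy in the gas phase, raises the barrier, counted from the separated molecules, by 4.3 kcal/mol. For the third of these levels, going from B3LYP-D3(BJ)/def2-SVP to PBE0-D3(BJ)/def2-SVP//B3LYP-D3(BJ)/def2-SVP, in electronic energy in the gas phase, moves the barrier, counted from the separated molecules, by 0.5 kcal/mol, which counts as about the same.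

What does a surrounding medium do to the same saddle point? For one model, going from the gas phase to a conductor-like polarizable continuum model of acetonitrile at B3LYP-D3(BJ)/def2-SVP, in electronic energy, raises the barrier, counted from the separated molecules, by 2.5 kcal/mol. With the other description of that solvent, going from the gas phase to the SMD (solvation model based on density) continuum model of acetonitrile at B3LYP-D3(BJ)/def2-SVP, in electronic energy, raises the barrier, counted from the separated molecules, by 1.4 kcal/mol. And finally, going from the gas phase to a conductor-like polarizable continuum model of toluene at B3LYP-D3(BJ)/def2-SVP, in electronic energy, raises the barrier, counted from the separated molecules, by 1.3 kcal/mol.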